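I read the structures before anything else. The step as drawn is `CC(=O)[N-:8][N+:9](C)=[CH2:5].COCC[C:1]#[CH:2]>>COCC[C:1]1=[CH:2][CH2:5][N:9](C)[N:8]1C(C)=O`. In the charged molecule, C5 is a methylene end, doubly bonded to N9. N9 carries a methyl group and the positive charge. N8 is bonded to N9, carries the negative charge and bears the acetyl group. In the alkyne, C2 is the terminal carbon with its hydrogen. C1 bears the chain that ends in the methoxy group. Two bonds form: C5-C2 and N8-C1. C5-N9 drops to a single bond, and C1-C2 drops from a triple to a double bond. The product carries a five-membered ring.

As drawn, from left to right, this step is a 1,3-dipolar cycloaddition of an azomethine imine to an alkyne.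

The saddle point and the minima on both sides were optimised at B3LYP-D3(BJ)/def2-SVP. Every other level here is a single point on those geometries. What is open? How high is the barrier at each level? What does the reaction energy come to at each? How far does each barrier stand from the one at the geometry's own level?

I need the setting before any energy. The setting, unless another is named: electronic energy, B3LYP-D3(BJ)/def2-SVP, the gas phase, with a barrier measured from the separated molecules.

The barrier comes next. The calculation gives a barrier that comes to 9.7 kcal/mol in electronic energy above the separated molecules at B3LYP-D3(BJ)/def2-SVP in the gas phase. The single points begin with a barrier that comes to 17.4 kcal/mol in electronic energy above the separated molecules at B3LYP/6-31G(d)//B3LYP-D3(BJ)/def2-SVP in the gas phase. Next in line stands a barrier that comes to 14.5 kcal/mol in electronic energy above the separated molecules at ωB97X-D/6-311+G(d,p)//B3LYP-D3(BJ)/def2-SVP in the gas phase. With that functional on the other basis set, I get a barrier that comes to 15.7 kcal/mol in electronic energy above the separated molecules at ωB97X-D/def2-TZVP//B3LYP-D3(BJ)/def2-SVP in the gas phase. On that same basis set, the next functional brings a barrier that comes to 15.5 kcal/mol in electronic energy above the separated molecules at ωB97M-V/def2-TZVP//B3LYP-D3(BJ)/def2-SVP in the gas phase. The last functional on it brings a barrier that comes to 16.0 kcal/mol in electronic energy above the separated molecules at M06-2X/def2-TZVP//B3LYP-D3(BJ)/def2-SVP in the gas phase.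

Now the product side, in the same order. For the geometry's own level, I write down a reaction energy that comes to -65.1 kcal/mol in electronic energy between the separate, relaxed molecules of the two sides at B3LYP-D3(BJ)/def2-SVP in the gas phase. The single points begin with a reaction energy that comes to -56.4 kcal/mol in electronic energy between the separate, relaxed molecules of the two sides at B3LYP/6-31G(d)//B3LYP-D3(BJ)/def2-SVP in the gas phase. Then I have a reaction energy that comes to -63.5 kcal/mol in electronic energy between the separate, relaxed molecules of the two sides at ωB97X-D/6-311+G(d,p)//B3LYP-D3(BJ)/def2-SVP in the gas phase. The other basis set with that functional brings a reaction energy that comes to -62.5 kcal/mol in electronic energy between the separate, relaxed molecules of the two sides at ωB97X-D/def2-TZVP//B3LYP-D3(BJ)/def2-SVP in the gas phase. The next functional brings a reaction energy that comes to -62.8 kcal/mol in electronic energy between the separate, relaxed molecules of the two sides at ωB97M-V/def2-TZVP//B3LYP-D3(BJ)/def2-SVP in the gas phase. The last one brings a reaction energy that comes to -59.5 kcal/mol in electronic energy between the separate, relaxed molecules of the two sides at M06-2X/def2-TZVP//B3LYP-D3(BJ)/def2-SVP in the gas phase.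

Now I set each barrier against the geometry's own level, keeping the same order. From B3LYP-D3(BJ)/def2-SVP to B3LYP/6-31G(d)//B3LYP-D3(BJ)/def2-SVP the barrier, counted from the separated molecules, rises by 7.7 kcal/mol; both barriers are in electronic energy in the gas phase. Then, from B3LYP-D3(BJ)/def2-SVP to ωB97X-D/6-311+G(d,p)//B3LYP-D3(BJ)/def2-SVP the barrier, counted from the separated molecules, rises by 4.8 kcal/mol; both barriers are in electronic energy in the gas phase. On the other basis set, from B3LYP-D3(BJ)/def2-SVP to ωB97X-D/def2-TZVP//B3LYP-D3(BJ)/def2-SVP the barrier, counted from the separated molecules, rises by 6.0 kcal/mol; both barriers are in electronic energy in the gas phase. With the next functional, from B3LYP-D3(BJ)/def2-SVP to ωB97M-V/def2-TZVP//B3LYP-D3(BJ)/def2-SVP the barrier, counted from the separated molecules, rises by 5.8 kcal/mol; both barriers are in electronic energy in the gas phase. With the last one, from B3LYP-D3(BJ)/def2-SVP to M06-2X/def2-TZVP//B3LYP-D3(BJ)/def2-SVP the barrier, counted from the separated molecules, rises by 6.3 kcal/mol; both barriers are in electronic energy in the gas phase.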